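`[F:5][C:4][F:8].FC(F)[C:3]#[C:1]c1ccccc1`

How does this carbene attach to the triple bond of the alkyne, and how high is the climb?

Let us begin with what the drawing gives us. The carbene carbon C4 bears two fluorines, F5 and F8. In the alkyne, C3 and C1 are joined by the triple bond. A difluoromethyl group sits on C3 and a phenyl ring sits on C1. Here is the reaction as drawn: `[F:5][C:4][F:8].FC(F)[C:3]#[C:1]c1ccccc1>>FC(F)[C:3]1=[C:1](c2ccccc2)[C@@:4]1([F:5])[F:8]`. As drawn, from left to right, this step is an addition of a singlet carbene to an alkyne (a cyclopropene forms). The drawn product has a three-membered ring. Two bonds form, C4-C3 and C4-C1, and the ring as drawn holds a double bond between C3 and C1.

What would someone expect who sees only these structures? The forecaster reasoned that the fluorine lone pairs would tame the carbene and leave it electrophilic. It expected the empty orbital on C4 to take up density from the pi bond before anything else. The forecaster thought that the phenyl ring on C1 could spread partial positive charge, and, probably mistakenly, that the difluoromethyl group would make C3 the poorer electron donor (the phenyl ring on C1 tends to make C3 the better one). On the forecaster's reasoning C4-C1 should change ahead of C4-C3. Both bonds were expected to form in a single event with no intermediate, so the path should have one stage. The forecaster argued that a tamed carbene meeting an electron-poor alkyne would raise the barrier above that of an electron-rich alkyne. The forecaster concluded that a strongly exothermic reaction should have an early transition state.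

Now to the calculation. What follows is electronic energy at B3LYP-D3(BJ)/def2-SVP in the gas phase wherever nothing else is named, with each barrier counted from the complex of the two partners. The charges are IAO charges and the bond orders are of Wiberg's kind, in the IAO basis.

Take C4 and its distances to C3 and C1. At 3% of the stretch of the path in which the bonds change the electronic energy at B3LYP-D3(BJ)/def2-SVP in the gas phase is 3.5 kcal/mol above the complex of the two partners, with C4-C3 at 2.80 Å (bond order 0.07), C4-C1 at 2.60 Å (0.07).

Where does the transition state lie? The transition state comes at 39% of the stretch of the path in which the bonds change. The blind forecast that the transition state would be early holds: the two forming bonds have made 32% of their change in bond order at the transition state, on average: by that measure (under 40% early, over 60% late) it is early; where it lies on the way, in per cent of the stretch, is another measure.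

How high is the climb to it? The climb comes out as a barrier of 13.3 kcal/mol in electronic energy above the complex of the two partners at ωB97M-V/def2-TZVP//B3LYP-D3(BJ)/def2-SVP in the gas phase. The path itself has a barrier of 8.3 kcal/mol in electronic energy above the complex of the two partners at B3LYP-D3(BJ)/def2-SVP in the gas phase. The blind forecast of 12.0 kcal/mol for the barrier in electronic energy above the complex of the two partners at B3LYP-D3(BJ)/def2-SVP in the gas phase came out 3.7 kcal/mol too high.

Now the two forming bonds, C4-C3 and C4-C1. C4-C3 is half changed at 55% of the stretch of the path in which the bonds change. C4-C1 is half changed at 46% of that stretch. The blind forecast that C4-C1 would change before C4-C3 along the path has the numbers leaning its way: they put C4-C1 ahead, though not by enough on every measure for a firm call.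

The forecast that the path would run in one stage holds: the path has a single stage.

Now look again at C4-C3 and C4-C1. At 50% of the stretch of the path in which the bonds change the electronic energy at B3LYP-D3(BJ)/def2-SVP in the gas phase is 6.4 kcal/mol above the complex of the two partners, with C4-C3 at 2.40 Å (bond order 0.45), C4-C1 at 1.81 Å (0.59). At 50% of that stretch the path is not yet at its end: the energy there lies 60.5 kcal/mol above the minimum at the product end of the path. The step has a reaction energy of -54.1 kcal/mol in electronic energy between the minima at the two ends of the path at B3LYP-D3(BJ)/def2-SVP in the gas phase.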